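`CC(=O)/[CH:5]=[CH:8]/[CH:3]=[CH2:7].COCC[CH:4]=[O:9]`

Six atoms make the ring in which the bonds change at the saddle point: C5, C8, C3, C7, C4 and O9. The step that brings them into that ring is drawn as `CC(=O)/[CH:5]=[CH:8]/[CH:3]=[CH2:7].COCC[CH:4]=[O:9]>>COCC[C@H:4]1[CH2:7][CH:3]=[CH:8][C@@H:5](C(C)=O)[O:9]1`. The step drawn here, read from left to right, is a hetero-Diels-Alder reaction of a diene with a heterodienophile.

Start from the drawing. C7 is the methylene end of the diene and C5 is its other end, the carbon that carries the acetyl group. C4 is the aldehyde carbon, which carries the methoxyethyl chain, and O9 is its oxygen. C7-C4 forms and C5-O9 forms, two new bonds in all. C7-C3 drops to a single bond, C8-C5 drops to a single bond, C4-O9 drops to a single bond, and C3-C8 rises to a double bond. The drawn product is a six-membered ring with one oxygen in it and one double bond, between C3 and C8.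

The saddle point of this step is endo, with the carbonyl of the acetyl group s-cis to the C8-C5 double bond. It was optimised at B3LYP-D3(BJ)/def2-SVP, in the gas phase, along with the minima on both sides, and every other level here is a single point on those geometries. Anyone planning a synthesis around this ring wants the height of the barrier, and that height belongs to a level. How high is it? How far does the number differ from one level to another?

Unless something else is named, an energy here is an electronic energy at B3LYP-D3(BJ)/def2-SVP in the gas phase and a barrier is counted from the separated molecules. Take the first single point: from B3LYP-D3(BJ)/def2-SVP to B3LYP/6-31G(d)//B3LYP-D3(BJ)/def2-SVP the barrier, counted from the separated molecules, rises by 8.0 kcal/mol; both barriers are in electronic energy in the gas phase. Then the basis set alone is changed: from B3LYP-D3(BJ)/def2-SVP to B3LYP-D3(BJ)/def2-TZVP//B3LYP-D3(BJ)/def2-SVP the barrier, counted from the separated molecules, rises by 4.1 kcal/mol; both barriers are in electronic energy in the gas phase. A new functional enters next, and a new basis set with it: from B3LYP-D3(BJ)/def2-SVP to M06-2X/def2-TZVP//B3LYP-D3(BJ)/def2-SVP the barrier, counted from the separated molecules, rises by 5.4 kcal/mol; both barriers are in electronic energy in the gas phase. The remaining single point keeps the basis set of the geometry's own level: from B3LYP-D3(BJ)/def2-SVP to PBE0-D3(BJ)/def2-SVP//B3LYP-D3(BJ)/def2-SVP the barrier, counted from the separated molecules, falls by 2.1 kcal/mol; both barriers are in electronic energy in the gas phase.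

Now the barriers themselves, in the same order of levels, with the geometry's own level in front: the barrier in electronic energy above the separated molecules in the gas phase, always with the saddle point and the minima on both sides as optimised at B3LYP-D3(BJ)/def2-SVP, comes to 20.7 kcal/mol at B3LYP-D3(BJ)/def2-SVP, 28.7 kcal/mol at B3LYP/6-31G(d), 24.8 kcal/mol at B3LYP-D3(BJ)/def2-TZVP, 26.1 kcal/mol at M06-2X/def2-TZVP and 18.6 kcal/mol at PBE0-D3(BJ)/def2-SVP.

The other end of the step is the ring product, set against the two starting molecules. The geometry's own level gives a -24.7 kcal/mol reaction energy in electronic energy between the separate, relaxed molecules of the two sides at B3LYP-D3(BJ)/def2-SVP in the gas phase. The first single point gives a -16.4 kcal/mol reaction energy in electronic energy between the separate, relaxed molecules of the two sides at B3LYP/6-31G(d)//B3LYP-D3(BJ)/def2-SVP in the gas phase. The change of basis set brings a -17.7 kcal/mol reaction energy in electronic energy between the separate, relaxed molecules of the two sides at B3LYP-D3(BJ)/def2-TZVP//B3LYP-D3(BJ)/def2-SVP in the gas phase. Next comes a -26.8 kcal/mol reaction energy in electronic energy between the separate, relaxed molecules of the two sides at M06-2X/def2-TZVP//B3LYP-D3(BJ)/def2-SVP in the gas phase. The remaining single point closes the round with a -33.3 kcal/mol reaction energy in electronic energy between the separate, relaxed molecules of the two sides at PBE0-D3(BJ)/def2-SVP//B3LYP-D3(BJ)/def2-SVP in the gas phase.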